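`CN(C(N)=O)[CH:4]=[O:7].[H][H]`

The carbon C4 of the reacting formyl group bears one hydrogen and stands on a nitrogen that also carries a methyl group and a second carbonyl carbon, and the oxygen O7 is bonded to C4 alone: `CN(C(N)=O)[CH:4]=[O:7].[H][H]>>CN(C(N)=O)[CH2:4][OH:7]`. The steps classed with this one are steps that start from two molecules, taken from a public data set and computed anew; they share one pattern of bonds with it: a carbon-hydrogen bond forms, a hydrogen-oxygen bond forms, a hydrogen-hydrogen bond breaks and a carbon-oxygen double bond becomes a single bond. In the steps of one class the same bonds change and the same ones share an atom; the members have at most 9 non-hydrogen atoms. One reactant is a urea with that formyl group and the methyl group on the same nitrogen; the other urea nitrogen is an unsubstituted amino group. The other reactant is dihydrogen, the two atoms Ha and Hb joined by a single bond. Hb-Ha breaks, and the two hydrogens add across the carbonyl group of the formyl unit, Ha to C4 and Hb to O7. C4-Ha forms, O7-Hb forms, and C4-O7 drops to a single bond. At the saddle point the reacting atoms C4, O7, Hb and Ha form a ring of four atoms. New in the product is a hydroxymethyl group on the nitrogen: C4 now bears two hydrogens, Ha among them, and O7 bears Hb. Geometries from B3LYP-D3(BJ)/def2-SVP; on them electronic energies in the gas phase, barriers from the separated molecules. 69.6 kcal/mol at B3LYP-D3(BJ)/def2-SVP, 71.0 kcal/mol at ωB97M-V/def2-TZVP: this step's barrier moves by +1.4 kcal/mol between the two. Of its class 44 steps are computed alike: for them that move has a median of +2.1 kcal/mol, and eight of ten lie between +0.9 kcal/mol and +3.1 kcal/mol: this step lies inside that span. The barrier at ωB97M-V/def2-TZVP of a next step computed alike is estimated by its barrier at B3LYP-D3(BJ)/def2-SVP with the class's median added, give or take 1.2 kcal/mol: it held in eight of ten or more of these steps. With nothing added this step's barriers at B3LYP-D3(BJ)/def2-SVP and at ωB97M-V/def2-TZVP lie 1.4 kcal/mol apart; adding the median gives 71.7 kcal/mol and leaves 0.7 kcal/mol: within the allowance. This step belongs to the 44 steps counted.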